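`FC(F)(F)[C:6]([CH:2]=[CH2:3])=[CH2:5].CC(=O)/[CH:1]=[CH:4]/Cl`

Let us start with the bonds. C3-C4 forms and C5-C1 forms. C2-C6 rises to a double bond, while C3-C2, C6-C5 and C4-C1 each drop to a single bond. We write the whole step for one of our two cases: `FC(F)(F)[C:6]([CH:2]=[CH2:3])=[CH2:5].CC(=O)/[CH:1]=[CH:4]/Cl>>CC(=O)[C@@H:1]1[CH2:5][C:6](C(F)(F)F)=[CH:2][CH2:3][C@H:4]1Cl`.

Now the one change we are making. The diene is either `[CH2:3]=[CH:2][C:6](=[CH2:5])C(F)(F)F` or `[CH2:3]=[CH:2][C:6](=[CH2:5])C`, and the partner is `CC(=O)/[CH:1]=[CH:4]/Cl` in both reactions. The trifluoromethyl group of the first diene becomes a methyl group in the second, on C6. C6 takes no new bond of its own, but its neighbour C5 does, as C5 is the atom that joins C1.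

So we have some open questions on the board. How high is the barrier with each group? What do we find at each saddle point? Where does the step end?

We take the barrier to begin with. Barriers are counted from the separated molecules; unless something else is named they are given in electronic energy, in the gas phase, at ωB97M-V/def2-TZVP//B3LYP-D3(BJ)/def2-SVP. Setting the two reactions side by side, going from the methyl member to the trifluoromethyl member lowers the barrier in electronic energy above the separated molecules at ωB97M-V/def2-TZVP//B3LYP-D3(BJ)/def2-SVP in the gas phase by 2.1 kcal/mol, from 18.5 kcal/mol to 16.4 kcal/mol.

Next we look at the saddle points. Charges are IAO charges and bond orders are Wiberg bond orders in the IAO basis, at B3LYP-D3(BJ)/def2-SVP. At each one the reacting atoms form a ring of six atoms, the approach is exo, and the acetyl carbonyl group is s-cis to the reacting C4-C1 double bond. Where does each stand on its path? In the calculation, the transition state is early in both members.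

The group sits on C6, and C5 is its neighbour. The next bond for us to ask about is C5-C1, and then C3-C4 at the other end of the diene. How far has each bond come, and what charges do we see on C1, C3 and C4? For these, the two members are about the same in the share of its change in bond order that C3-C4 has made, the share of its change in bond order that C5-C1 has made, the charge on C3, the charge on C4 and the charge on C1, all at the transition state.

We turn to C5 itself, the atom beside the group. Here the trifluoromethyl member has a charge of -0.24 e on C5 at the transition state of the trifluoromethyl member, and the methyl member has a charge of -0.26 e on C5 at the transition state of the methyl member.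

Now we follow the step to its end. The ring closes to six carbons, with acetyl on C1, chlorine on C4 and the double bond between C2 and C6. The products are `CC(=O)[C@@H]1CC(C(F)(F)F)=CC[C@H]1Cl` and `CC(=O)[C@H]1CC(C)=CC[C@@H]1Cl`. Comparing the two, the reaction energy in electronic energy between the separate, relaxed molecules of the two sides at ωB97M-V/def2-TZVP//B3LYP-D3(BJ)/def2-SVP in the gas phase for the trifluoromethyl member, -51.7 kcal/mol, is lower than that for the methyl member, -49.0 kcal/mol.

We take one more look at the barrier, using the energies that come with the optimised geometries: the barrier in electronic energy above the separated molecules at B3LYP-D3(BJ)/def2-SVP in the gas phase for the trifluoromethyl member, 9.9 kcal/mol, is lower than that for the methyl member, 11.7 kcal/mol.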